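Question: which bonds change in the step `O=C(C(F)(F)F)/[CH:3]=[CH:9]/[CH:7]=[CH:2]/CCC[CH:4]=[CH2:1]>>O=C(C(F)(F)F)[C@@H:3]1[CH2:1][C@H:4]2CCC[C@@H:2]2[CH:7]=[CH:9]1`, and how high is its barrier?

C3 bears the trifluoroacetyl group, a ketone whose carbonyl carbon also holds a trifluoromethyl group, and C3 is doubly bonded to C9. C9 is singly bonded to C7, and C7 is doubly bonded to C2, so the four carbons C3, C9, C7 and C2 make up a conjugated diene with the ketone on one end. The other end, C2, bears a tether of three methylene groups. The tether ends at C4, and C4 is doubly bonded to C1, a methylene end, so the chain closes with a terminal alkene. Diene and alkene belong to one molecule, and the step is an intramolecular Diels-Alder reaction: the diene ends C2 and C3 meet the alkene carbons C4 and C1.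

The tether links C2 to C4, so C2-C4 forms and closes a five-membered ring of C2, the three methylene carbons and C4. C3-C1 forms in the same step and closes a six-membered ring of C3, C9, C7, C2, C4 and C1. Two bonds form and none breaks. The two rings share C2-C4, so the product is a fused bicycle. Within the diene, C7-C9 rises to a double bond, while C2-C7 and C9-C3 each drop to a single bond; C4-C1 drops to a single bond as well. The one carbon-carbon double bond of the product stands between C7 and C9, inside the six-membered ring. The trifluoroacetyl group stays on C3, now a ring carbon bonded to C1 and C9. As drawn, the product has defined stereocentres at C2, C3 and C4. The saddle point between these two structures is trans in shape, with the carbonyl of the trifluoroacetyl group s-cis to the reacting C9-C3 double bond.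

Each number in a solvent rests on single points at the gas-phase geometries, in electronic energy at B3LYP-D3(BJ)/def2-SVP, and is set against the gas phase; the barrier is counted from the minimum at the reactant end of the path; up to 0.5 kcal/mol counts as about the same. For this closure of two rings, the calculation gives a barrier of 18.9 kcal/mol in the gas phase. Acetonitrile lowers the barrier by 0.2 kcal/mol in the conductor-like model and lowers it by 0.2 kcal/mol in SMD: both count as about the same as in the gas phase. Toluene lowers the barrier by 0.1 kcal/mol in the conductor-like model and raises it by 0.1 kcal/mol in SMD: both count as about the same as in the gas phase. In the conductor-like model the barrier comes out about the same in acetonitrile and in toluene: 0.1 kcal/mol apart. By charge is meant the IAO charge. The labelled atoms are, as drawn, the four diene carbons C3, C9, C7 and C2 and the two alkene carbons C4 and C1, and at them C2-C4 and C3-C1 form, C7-C9 rises to a double bond, and C2-C7, C9-C3 and C4-C1 drop to single bonds. The labelled atoms bear about as much charge, whatever its sign, at the transition state as at the reactant end of the path. Take 100 steps computed alike whose labelled atoms bear about as much charge, signs aside, at the transition state: acetonitrile in the conductor-like model lowers the barrier in 46 of them, leaves it about the same in 36 and raises it in 18; this step is among the 36 with about the same barrier; in SMD acetonitrile leaves this step's barrier about the same.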